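`CC(C)/[CH:9]=[S+:4]/[O-:5].C1CC1[CH:6]=[CH2:7]>>CC(C)[C@@H:9]1[S:4][O:5][CH2:7][C@H:6]1C1CC1`

`CC(C)/[CH:9]=[S+:4]/[O-:5].Brc1ccc([CH:6]=[CH2:7])cc1>>CC(C)[C@@H:9]1[S:4][O:5][CH2:7][C@H:6]1c1ccc(Br)cc1`

The pair shown is made of two reactions of a single class: from left to right as drawn, a 1,3-dipolar cycloaddition of a sulfine (a thiocarbonyl oxide) to an alkene each time.

Same in both reactions: the sulfine on the left-hand side, with C9 double-bonded to S4, O5 attached to S4, a formal plus charge on S4 and a formal minus charge on O5, and an isopropyl group and one hydrogen on C9. Its partner on the left is an alkene with C6 double-bonded to C7; C7 is the methylene end, and C6 bears one hydrogen and the group that varies.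

The right-hand side is one neutral molecule in each case, built on a ring of five atoms: C9, S4, O5, C7, C6, and back to C9. Two bonds form, in both reactions alike: C9-C6 joins the sulfine carbon to the substituted alkene carbon, and O5-C7 joins the oxygen to the methylene end. C9-S4 drops to a single bond, and C6-C7 drops to a single bond. The formal charges on S4 and O5 are gone on the right.

The one changed group: a cyclopropyl ring in the cyclopropyl member, a 4-bromophenyl ring in the 4-bromophenyl member. On the left it stands directly on C6, an atom whose bonds change. On the right it stands on that same atom, now the ring carbon bonded to C9 and C7. The bromine of the 4-bromophenyl member sits para to the attachment to C6.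

Either member's reaction energy is a difference between the separate, relaxed molecules of the two sides: right-hand side less left-hand side; which member has the lower, that is the more negative, reaction energy is said only for differences above 1.0 kcal/mol; neither the kind of energy nor the medium changes: each number is an electronic reaction energy in the gas phase; the four numbers rest on the structures optimised at B3LYP-D3(BJ)/def2-SVP.

The reaction energies at B3LYP/def2-SVP are -34.3 kcal/mol (the cyclopropyl member) and -31.9 kcal/mol (the 4-bromophenyl member); the two differ by 2.4 kcal/mol, with the cyclopropyl member the lower.

At B3LYP-D3(BJ)/def2-SVP the reaction energy of the cyclopropyl member is -43.5 kcal/mol and that of the 4-bromophenyl member -42.2 kcal/mol: the cyclopropyl member is lower in reaction energy by 1.3 kcal/mol.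

Subtracting the cyclopropyl member's reaction energy from the 4-bromophenyl member's gives the energy of a formal exchange: the 4-bromophenyl member's reaction forwards, the cyclopropyl member's backwards.

The shifts from B3LYP/def2-SVP to B3LYP-D3(BJ)/def2-SVP are -9.2 kcal/mol (the cyclopropyl member) and -10.3 kcal/mol (the 4-bromophenyl member); with its sign, the difference is +2.4 kcal/mol before and +1.3 kcal/mol after the change, 1.1 kcal/mol apart.

For 480 pairs from 376 reactions of the class, by size, reaction energies shift by 9.4 kcal/mol in the median and differences change by 0.5 kcal/mol; eight in ten differences change by no more than 1.2 kcal/mol; ranking is possible at B3LYP/def2-SVP for 372 pairs: at B3LYP-D3(BJ)/def2-SVP the ranking comes out the same in 347, opposite in none, too close to call in 25; that count includes this pair.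

For a pair of the class that was not counted, take the difference as it stands at B3LYP/def2-SVP and use that value at B3LYP-D3(BJ)/def2-SVP: eight pairs out of ten stay within 1.2 kcal/mol; in 347 of the 372 ranked pairs the lower member stays the same; for a single reaction energy the median shift is 9.4 kcal/mol, two times the difference's 0.5 kcal/mol or more; the accuracy of either level is not what these counts test.

In this pair the difference changes by 1.1 kcal/mol, within the rule's 1.2 kcal/mol; at B3LYP/def2-SVP as at B3LYP-D3(BJ)/def2-SVP, the lower reaction energy belongs to the cyclopropyl member.

How often such an estimate holds was counted on some computed cases of the class; for further cases it may hold less often.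

The def2-SVP basis is too small for the bonds of oxidised sulfur. On the same geometries the more reliable ωB97M-V/def2-TZVP gives reaction energies of -35.2 kcal/mol for the cyclopropyl member and -33.7 kcal/mol for the 4-bromophenyl member.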